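`CCOC(=O)[C:7]1=[CH:1][CH2:2][S:6](=O)(=O)[C:3]1(C)C`

Notes on this ring, for later. S6 carries two oxygens and is bonded to two ring carbons, C2 and C3. C2 is a methylene carbon with two hydrogens. C3 has no hydrogen: its other bonds go to two methyl groups and to C7. C7 bears the ethyl ester group and is double-bonded to C1, and C1, with one hydrogen, is bonded to C2. The ring as drawn has five atoms. So the two carbons on S6 differ: a methylene carbon on one side, a carbon with two methyl groups on the other, and the ester group stands on the ring carbon next to that dimethyl carbon.

The step as drawn: `CCOC(=O)[C:7]1=[CH:1][CH2:2][S:6](=O)(=O)[C:3]1(C)C>>CCOC(=O)[C:7]([CH:1]=[CH2:2])=[C:3](C)C.O=[S:6]=O`.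

The step drawn here, read from left to right, is a cheletropic loss of sulfur dioxide from a 3-sulfolene to a diene.

Now read the two sides against each other. C2-S6 and C3-S6 break, and S6 leaves with both its oxygens. C1-C7 drops to a single bond. C2-C1 rises to a double bond, and so does C7-C3. In the drawn diene, C2 and C3 are the two ends of the carbon chain, C1 and C7 are its inner atoms, and the ester group stays on C7.

For the energies along the path, one convention to keep in mind: unless something else is named, barriers are counted from the minimum at the reactant end of the path and given in electronic energy, in the gas phase, at B3LYP-D3(BJ)/def2-SVP. For the bonds, by bond order is meant the Wiberg bond order in the IAO basis.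

Keep an eye on S6 and its bonds to C2 and C3. 3% of the way along the stretch of the path in which the bonds change, the electronic energy at B3LYP-D3(BJ)/def2-SVP in the gas phase lies 8.1 kcal/mol above the minimum at the reactant end of the path; C2-S6 measures 1.87 Å (bond order 0.71), C3-S6 measures 1.94 Å (0.65).

Where along the stretch does the transition state lie? The transition state is reached at 49% of the stretch of the path in which the bonds change.

How high is that saddle point? The climb comes out as a barrier of 23.9 kcal/mol at B3LYP-D3(BJ)/def2-SVP in the gas phase, in electronic energy, above the minimum at the reactant end of the path. Beside it stands a barrier of 37.9 kcal/mol at ωB97M-V/def2-TZVP//B3LYP-D3(BJ)/def2-SVP in the gas phase, in electronic energy, above the minimum at the reactant end of the path.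

How far have the two breaking bonds at S6 changed at the transition state? At the transition state the two breaking bonds stand, on average, at 60% of their change in bond order; under 40% counts as early and over 60% as late, so it is central; the per cent of the stretch measures something else, the place on the way.

The path runs in one stage.

Now back to C2-S6 and C3-S6 at S6. 76% of the way along the stretch of the path in which the bonds change, the electronic energy at B3LYP-D3(BJ)/def2-SVP in the gas phase lies 19.4 kcal/mol above the minimum at the reactant end of the path; C2-S6 measures 2.71 Å (bond order 0.10), C3-S6 measures 2.63 Å (0.11).

Note: the point at 76% of that stretch is not the path's end: its energy stands 16.2 kcal/mol above the minimum at the product end of the path. The calculation gives a reaction energy of 3.2 kcal/mol at B3LYP-D3(BJ)/def2-SVP in the gas phase, in electronic energy, between the minima at the two ends of the path. With the geometries unchanged, a better level, ωB97M-V/def2-TZVP, gives this step a reaction energy of +15.1 kcal/mol.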